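`CC(=O)[CH:8]=[N+:9]=[N-:1].CC(=O)OC[C:3]#[C:2]C`

The diazo carbon C8 in `CC(=O)[CH:8]=[N+:9]=[N-:1]` carries an acetyl group and one hydrogen, and next to it stand N9 and the end nitrogen N1. The alkyne `CC(=O)OC[C:3]#[C:2]C` has two unlike ends: C2 carries a methyl group, and C3 carries a methylene group bearing an acetate ester. The drawn product is `CC(=O)OC[C:3]1=[C:2](C)[C@@H:8](C(C)=O)[N:9]=[N:1]1`, a five-membered ring of C3, C2, C8, N9 and N1. Two bonds form, C8-C2 and N1-C3. C2-C3 goes from a triple bond to a double bond, and C8-N9 drops to a single bond. The methyl-bearing carbon ends up bonded to C8, and the carbon with the methylene group ends up bonded to N1.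

The step drawn here, read from left to right, is a 1,3-dipolar cycloaddition of a diazo compound to an alkyne.

The saddle point and the minima on both sides were optimised at B3LYP-D3(BJ)/def2-SVP, and every other level here is a single point on those geometries. At the saddle point the reacting atoms form a ring of five atoms, and the carbonyl group on C8 is s-trans, with its oxygen on the side of its bond to C8 away from the double bond C8-N9.

How high is the barrier on these structures? And what do the barrier and the reaction energy come to at each of the other levels?

Unless the sentence names something else, read every energy as electronic energy at B3LYP-D3(BJ)/def2-SVP in the gas phase and every barrier as measured from the separated molecules. The calculation puts the step at a barrier of 13.0 kcal/mol at B3LYP-D3(BJ)/def2-SVP in the gas phase, in electronic energy, above the separated molecules. The full step comes with a -49.4 kcal/mol reaction energy at B3LYP-D3(BJ)/def2-SVP in the gas phase, in electronic energy, between the separate, relaxed molecules of the two sides.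

Now keep the basis set and swap the functional. A single point on the same structures gives a barrier of 12.6 kcal/mol at PBE0-D3(BJ)/def2-SVP//B3LYP-D3(BJ)/def2-SVP in the gas phase, in electronic energy, above the separated molecules, alongside a -57.7 kcal/mol reaction energy at PBE0-D3(BJ)/def2-SVP//B3LYP-D3(BJ)/def2-SVP in the gas phase, in electronic energy, between the separate, relaxed molecules of the two sides. As for the shift, going from B3LYP-D3(BJ)/def2-SVP to PBE0-D3(BJ)/def2-SVP//B3LYP-D3(BJ)/def2-SVP, in electronic energy in the gas phase, moves the barrier, counted from the separated molecules, by 0.4 kcal/mol: the two values count as about the same.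

Next, hold on to that functional and swap the basis set. Here the step shows a barrier of 16.2 kcal/mol at PBE0-D3(BJ)/def2-TZVP//B3LYP-D3(BJ)/def2-SVP in the gas phase, in electronic energy, above the separated molecules, together with a -52.4 kcal/mol reaction energy at PBE0-D3(BJ)/def2-TZVP//B3LYP-D3(BJ)/def2-SVP in the gas phase, in electronic energy, between the separate, relaxed molecules of the two sides. Against the starting level, going from B3LYP-D3(BJ)/def2-SVP to PBE0-D3(BJ)/def2-TZVP//B3LYP-D3(BJ)/def2-SVP, in electronic energy in the gas phase, raises the barrier, counted from the separated molecules, by 3.2 kcal/mol.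

A third functional comes in with M06-2X/6-311+G(d,p). The same structures now give a barrier of 17.4 kcal/mol at M06-2X/6-311+G(d,p)//B3LYP-D3(BJ)/def2-SVP in the gas phase, in electronic energy, above the separated molecules, with a -48.8 kcal/mol reaction energy at M06-2X/6-311+G(d,p)//B3LYP-D3(BJ)/def2-SVP in the gas phase, in electronic energy, between the separate, relaxed molecules of the two sides for the full step. For the shift, going from B3LYP-D3(BJ)/def2-SVP to M06-2X/6-311+G(d,p)//B3LYP-D3(BJ)/def2-SVP, in electronic energy in the gas phase, raises the barrier, counted from the separated molecules, by 4.4 kcal/mol.

The last functional appears with two basis sets. With the basis set just used, the step has a barrier of 18.5 kcal/mol at ωB97X-D/6-311+G(d,p)//B3LYP-D3(BJ)/def2-SVP in the gas phase, in electronic energy, above the separated molecules, beside a -51.8 kcal/mol reaction energy at ωB97X-D/6-311+G(d,p)//B3LYP-D3(BJ)/def2-SVP in the gas phase, in electronic energy, between the separate, relaxed molecules of the two sides. Here, going from B3LYP-D3(BJ)/def2-SVP to ωB97X-D/6-311+G(d,p)//B3LYP-D3(BJ)/def2-SVP, in electronic energy in the gas phase, raises the barrier, counted from the separated molecules, by 5.5 kcal/mol.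

The final single point uses ωB97X-D/def2-TZVP. It gives a barrier of 21.0 kcal/mol at ωB97X-D/def2-TZVP//B3LYP-D3(BJ)/def2-SVP in the gas phase, in electronic energy, above the separated molecules, next to a -49.0 kcal/mol reaction energy at ωB97X-D/def2-TZVP//B3LYP-D3(BJ)/def2-SVP in the gas phase, in electronic energy, between the separate, relaxed molecules of the two sides. That leaves the shift for this pair: going from B3LYP-D3(BJ)/def2-SVP to ωB97X-D/def2-TZVP//B3LYP-D3(BJ)/def2-SVP, in electronic energy in the gas phase, raises the barrier, counted from the separated molecules, by 8.0 kcal/mol.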